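Notes to self, hydrogen shift in the bicyclic amine. The forecaster thought at once of a hydrogen hopping between two neighbouring atoms. The starting structure is `C[C@@]1(O)CN2C[C@H]21`, and with labels the whole step is `C[C@]1(O)[C@@H]2C[N:6]2[CH2:2]1>>C[C@]1(O)[C@@H]2C[NH+:6]2[CH-:2]1`. Reading the drawing: C2 is a ring carbon bonded directly to the bridgehead nitrogen N6, and H2 sits on C2. C2-H2 breaks. N6-H2 forms. The product `C[C@@]1(O)[CH-:2][NH+:6]2C[C@H]21` carries a formal positive charge on N6 and a formal negative charge on C2, and every other bond stays as drawn. The reacting atoms C2, N6 and H2 make a ring of three atoms at the transition state.

Now the forecast, made from the structures alone. The forecaster reasoned that a hydrogen bridging two bonded atoms would have an acute angle and poor overlap in both partial bonds. It reasoned that this should make the climb costly in itself. The forecaster argued that the product would be a pair of opposite charges with no surroundings to steady it, so the step should be strongly uphill. The forecaster concluded that the transition state should therefore look like the product and lie late on the path. Against that, the forecaster held that some features should soften the cost. It thought the pyramidal nitrogen lone pair would be well placed near H2. It reasoned that the negative charge on C2 should be steadied by the positive nitrogen next to it and by the character of the orbital on a small-ring carbon. It thought the hydroxyl group on the neighbouring carbon could lean toward the growing negative charge, and that the methyl group would only look on. Weighing these, the forecaster expected a high barrier, softened somewhat. For the geometry, the forecaster expected the carbon-hydrogen bond to be clearly stretched, and it expected the nitrogen-hydrogen bond to be close to its final length but still short of it.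

Next, what the calculation gives, geometry to begin with. The path has a single stage. For reference, the calculation gives C2-H2 at 1.10 Å at the reactant end of the path, and for the finished new bond it gives N6-H2 at 1.02 Å at the product end of the path. The saddle point shows N6-H2 at 1.12 Å and C2-H2 at 1.52 Å at the transition state. A word on conventions for what comes next: the bond orders are of Wiberg's kind, in the IAO basis and the charges are IAO charges, at B3LYP-D3(BJ)/def2-SVP. The saddle point has N6-H2 with a bond order of 0.57 at the transition state and C2-H2 with a bond order of 0.30. In terms of progress, on average the two forming and breaking bonds stand at 67% of their change in bond order. On the charges, the calculation puts -0.16 e on C2 at the reactant end of the path, and at the saddle point it puts -0.41 e on C2 at the transition state with 0.31 e on H2.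

Now the energies. The convention for them: energies are given in electronic energy at ωB97M-V/def2-TZVP//B3LYP-D3(BJ)/def2-SVP in the gas phase, unless something else is named, and a barrier is counted from the minimum at the reactant end of the path. The calculation gives an 83.7 kcal/mol barrier in electronic energy above the minimum at the reactant end of the path at ωB97M-V/def2-TZVP//B3LYP-D3(BJ)/def2-SVP in the gas phase. Checking the other functionals, the same saddle point gives a barrier in electronic energy above the minimum at the reactant end of the path in the gas phase of 82.6 kcal/mol at B3LYP-D3(BJ)/def2-SVP, 84.1 kcal/mol at M06-2X/def2-TZVP and 83.7 kcal/mol at ωB97M-V/def2-TZVP. For the whole step the calculation gives a reaction energy of 50.6 kcal/mol in electronic energy between the minima at the two ends of the path at ωB97M-V/def2-TZVP//B3LYP-D3(BJ)/def2-SVP in the gas phase.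

Verdicts, item by item. On the height of the climb: the blind forecast of 65.0 kcal/mol for the barrier in electronic energy above the minimum at the reactant end of the path at ωB97M-V/def2-TZVP//B3LYP-D3(BJ)/def2-SVP in the gas phase came out 18.7 kcal/mol too low. On where the saddle point lies along the path: the blind forecast that the transition state would be late holds: this is a late transition state. On the new bond to nitrogen: the blind forecast of 1.25 Å for N6-H2 at the transition state came out 0.13 Å too long, which counts as a hit. On the bond to carbon: the forecast of 1.45 Å for C2-H2 came out 0.07 Å too short, which counts as a hit.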